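`[H]/N=[C:8]1\O[C:4](C)=[CH:5]\[C:7]1=[N:2]\[H]`

To make, C8-C4; to break, C8-C7; the reaction: `[H]/N=[C:8]1\O[C:4](C)=[CH:5]\[C:7]1=[N:2]\[H]>>[H]/N=[C:8]1\O[C:4]1(C)[CH:5]=[C:7]=[NH:2]`.

A carbon-carbon bond forms, a carbon-carbon bond breaks, a carbon-carbon single bond becomes a double bond and a carbon-carbon double bond becomes a single bond: this step and the other members of its class, steps that start from one molecule, taken from two public data sets and computed anew, share this pattern of bonds. Of a structure only the changing bonds, and which of them have an atom in common, decide on membership; 10 non-hydrogen atoms is the largest member's size.

The reactant is one neutral molecule built on a five-membered ring: the oxygen atom, C4, C5, C7 and C8. C8 stands between the ring oxygen and C7 and carries an imino group outside the ring, its nitrogen bearing one hydrogen. C7 carries the second imino group: it is double-bonded to N2, and N2 bears one hydrogen. C4 bears a methyl group, is bonded to the ring oxygen, and shares the ring's one carbon-carbon double bond with C5. C5 bears one hydrogen and is singly bonded to C7.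

C8 and C4 are the two ring carbons bound to the oxygen, so C8-C4 closes across that oxygen. C8-C7 breaks, which opens the five-membered ring. C7-C5 rises to a double bond, and C4-C5 drops to a single bond. At the saddle point the reacting atoms C4, C5, C7 and C8 form a four-membered ring, and N2 lies outside it.

The product has a new three-membered ring of C8, C4 and the oxygen. C4 now bears the methyl group and an open chain, and in that chain C7 has double bonds to C5 and N2 and no other neighbour.

The two barriers are taken from the minimum at the reactant end of the path; one level serves throughout, B3LYP-D3(BJ)/def2-SVP, for geometries and harmonic frequencies too; free energies are for an ideal gas at 1 atm, 298.15 K; in this class one molecule passes through the saddle point. To reach a free energy of activation the electronic barrier is corrected for zero-point energy, for thermal enthalpy and, through minus the temperature times its change, for entropy. In electronic energy the barrier is 93.7 kcal/mol, in free energy 89.2 kcal/mol: this step's correction comes to -4.5 kcal/mol. A lone molecule gives up neither its translation nor much of its rotation on the way up, so the entropy term stays small: -1.0 kcal/mol. In the 812 steps counted for this class the median correction is -2.1 kcal/mol, four in five from -3.8 kcal/mol to -0.1 kcal/mol; this step's correction lies under that range. On a further step of the class take 2.1 kcal/mol off the electronic barrier and keep a margin of 2.0 kcal/mol: that held in at least four of five counted steps. Here: 93.7 kcal/mol less 2.1 kcal/mol leaves 91.6 kcal/mol, against 89.2 kcal/mol computed: 2.4 kcal/mol apart, outside the margin.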